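`CC[N:3]=[N+:4]=[N-:2].C[C:5]1=[C:6](C)C(=O)OC1=O`

How far does the barrier of this cycloaddition move when the one thing that changes is the group on N3?

Each of the four members joins an azide to the same ring anhydride, `CC1=C(C)C(=O)OC1=O`, and the ethyl member can stand for the whole series: `CC[N:3]=[N+:4]=[N-:2].C[C:5]1=[C:6](C)C(=O)OC1=O>>CC[N:3]1[N:4]=[N:2][C@:6]2(C)C(=O)OC(=O)[C@:5]12C`. Two bonds form, N3-C5 and N2-C6. The reacting atoms N3, N4, N2, C6 and C5 form a ring of five atoms at the transition state, and that ring remains in the product, fused across C5 and C6 to the anhydride ring. The bond C5-C6, drawn double in the anhydride, drops to a single bond, and N3-N4 drops to a single bond in the same step.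

What differs sits directly on a reacting atom. N3 is the substituted end of the azide chain, N4 its middle and N2 its bare end. The anhydride side is identical throughout: C5 and C6 each carry one methyl group and one carbonyl carbon in every member. The ethyl member, `CC[N:3]=[N+:4]=[N-:2]`, and the methyl member, `C[N:3]=[N+:4]=[N-:2]`, have a group with single bonds alone. The vinyl member, `C=C[N:3]=[N+:4]=[N-:2]`, places a carbon-carbon double bond directly on N3. The cyanomethyl member, `N#CC[N:3]=[N+:4]=[N-:2]`, has a methylene carbon on N3, with the cyano group on that carbon.

Two questions stand open. How high is each barrier, and which other quantities change from member to member along with it?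

Throughout, energies are given in electronic energy at ωB97M-V/def2-TZVP//B3LYP-D3(BJ)/def2-SVP in the gas phase, unless something else is named, and a barrier is counted from the separated molecules. In rising order of the barrier in electronic energy above the separated molecules at ωB97M-V/def2-TZVP//B3LYP-D3(BJ)/def2-SVP in the gas phase: the ethyl member, 16.8 kcal/mol, and the methyl member, 17.7 kcal/mol, about the same; the cyanomethyl member, 19.4 kcal/mol, and the vinyl member, 20.2 kcal/mol, about the same. The series spans a range of 3.4 kcal/mol between the lowest and the highest value of the barrier in electronic energy above the separated molecules at ωB97M-V/def2-TZVP//B3LYP-D3(BJ)/def2-SVP in the gas phase in the series.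

Does the reaction energy change along with the barrier? The step carries a reaction energy for the ethyl member of -22.4 kcal/mol in electronic energy between the separate, relaxed molecules of the two sides at ωB97M-V/def2-TZVP//B3LYP-D3(BJ)/def2-SVP in the gas phase. Beside it stands a reaction energy for the vinyl member of -22.0 kcal/mol in electronic energy between the separate, relaxed molecules of the two sides at ωB97M-V/def2-TZVP//B3LYP-D3(BJ)/def2-SVP in the gas phase. Then comes a reaction energy for the methyl member of -23.3 kcal/mol in electronic energy between the separate, relaxed molecules of the two sides at ωB97M-V/def2-TZVP//B3LYP-D3(BJ)/def2-SVP in the gas phase. The calculation also finds a reaction energy for the cyanomethyl member of -23.2 kcal/mol in electronic energy between the separate, relaxed molecules of the two sides at ωB97M-V/def2-TZVP//B3LYP-D3(BJ)/def2-SVP in the gas phase.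

How far have the two new bonds come at the saddle point, and does one of them stand apart from its partner in any member? The charges are IAO charges and the bond orders are of Wiberg's kind, in the IAO basis, at B3LYP-D3(BJ)/def2-SVP. The transition state is early in all four members. Taking the ethyl member, N3-C5 stands at 40% of its change in bond order at the transition state of the ethyl member, and N2-C6 stands at 39% of its change in bond order. N3-C5 and N2-C6 are about equally far along at the transition state of the ethyl member. Turning to the vinyl member, N3-C5 stands at 38% of its change in bond order at the transition state of the vinyl member, and N2-C6 stands at 39% of its change in bond order. In the methyl member, N3-C5 stands at 39% of its change in bond order at the transition state of the methyl member, and N2-C6 stands at 38% of its change in bond order. N3-C5 and N2-C6 are about equally far along at the transition state of the methyl member. For the cyanomethyl member, N3-C5 stands at 38% of its change in bond order at the transition state of the cyanomethyl member, and N2-C6 stands at 38% of its change in bond order.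

One quantity remains: the charge on N3 and N2, the two nitrogen atoms that receive the new bonds. N3 bears the varied group, and N2 stands two atoms away from it along the azide chain. What does each carry at the saddle point? The ethyl case has N3 with a charge of -0.17 e at the transition state of the ethyl member, beside N2 with a charge of -0.15 e. The vinyl case has N3 with a charge of -0.15 e at the transition state of the vinyl member, beside N2 with a charge of -0.13 e. The optimised structure of the methyl case has N3 with a charge of -0.17 e at the transition state of the methyl member, beside N2 with a charge of -0.15 e. In the cyanomethyl case the computed values are N3 with a charge of -0.18 e at the transition state of the cyanomethyl member, beside N2 with a charge of -0.13 e.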